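How high is the barrier for `COc1ccc([C:1]([O:7][CH2:9][CH:6]=[CH2:8])=[S:3])cc1>>COc1ccc([C:1](=[O:7])[S:3][CH2:8][CH:6]=[CH2:9])cc1`, and what does its transition state look like?

Let us begin where the forecaster began, with nothing but the two structures on the page. On seeing them the forecaster reasoned that a carbon-oxygen double bond would replace a carbon-sulfur double bond, and that a carbon-sulfur single bond would replace a carbon-oxygen single bond. The forecaster concluded that the product should lie far downhill. It argued that so downhill a step should have an early transition state. The forecaster also thought that the large size and soft, diffuse orbitals of sulfur would let it begin bonding at a long distance. That too should favour an early structure, according to the same reasoning. The forecaster pictured the breaking oxygen-carbon bond as only modestly stretched. It pictured the sulfur-carbon bond as still quite loose at the saddle point. For the height of the climb, the forecaster reasoned that the para-methoxyphenyl group on C1 should stabilize the partial positive character developing there. It judged that this effect would be moderate. It thought a boat ring should lose a little of the orbital overlap of a chair. From these points the forecaster expected one definite barrier, one definite length for each of the two changing bonds, and a clearly early transition state.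

The step drawn here, read from left to right, is a concerted [3,3] rearrangement of an O-allylic thiono compound to the S-allylic thiolo compound.

Before any figure, let us read the drawing together. In the reactant, C1 carries the para-methoxyphenyl group, S3 by a double bond and O7 by a single bond. O7 bears the allyl chain at C9, the middle carbon of that chain is C6, and its far end is C8. Across the step, S3-C8 forms and O7-C9 breaks. C1-O7 rises to a double bond while S3-C1 drops to a single bond. In the chain, C9-C6 rises to a double bond and C6-C8 drops to a single bond. At the transition state the reacting atoms form a ring of six atoms, and that ring is a boat, with its atoms lying roughly as in the boat form of cyclohexane. Does anything sit between the two ends? The path runs in one stage.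

Now for the geometry, beginning with the bond that must break. How far has it stretched? The optimised structures give an O7-C9 distance of 1.44 Å at the reactant end of the path and an O7-C9 distance of 1.89 Å at the transition state. The forecast of 2.05 Å for O7-C9 was 0.16 Å too long.

Next comes the bond that must form. On that side the calculation has an S3-C8 distance of 1.84 Å at the product end of the path and an S3-C8 distance of 2.54 Å at the transition state. The forecast of 2.60 Å for S3-C8 was 0.06 Å too long, which counts as a hit.

Distances alone leave open how much bonding is present, so let us turn to bond orders and charges. Here the charges are IAO charges and the bond orders are of Wiberg's kind, in the IAO basis, at B3LYP-D3(BJ)/def2-SVP. The breaking and forming bonds carry an O7-C9 bond order of 0.44 at the transition state and an S3-C8 bond order of 0.34. The two other bonds at C1 carry a C1-O7 bond order of 1.43 and an S3-C1 bond order of 1.36. The two bonds at C6 carry a C9-C6 bond order of 1.35 and a C6-C8 bond order of 1.53. What about the two atoms that trade the allyl chain? At the oxygen end the calculation has O7 with a charge of -0.30 e at the reactant end of the path and O7 with a charge of -0.39 e at the transition state. At the sulfur end it has S3 with a charge of -0.20 e at the reactant end of the path and S3 with a charge of -0.18 e at the transition state.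

Now we can ask where the saddle point stands along the path. O7-C9 stands at 52% of its change in bond order, and S3-C8 stands at 34% of its change in bond order. On average the two forming and breaking bonds stand at 43% of their change in bond order. The step has a synchronicity of 0.80 at the transition state. At the transition state, O7-C9 is further along than S3-C8. The blind forecast that the transition state would be early does not hold: the transition state is central.

That leaves the energies, which is where your question started. For everything that comes now, unless something else is named, an energy here is a free energy (low modes after Grimme, 1 M) at ωB97M-V/def2-TZVP on geometries from B3LYP-D3(BJ)/def2-SVP in the gas phase, and a barrier is counted from the reactant at its lowest located minimum. Between the two ends of the step the calculation has a reaction energy of -12.9 kcal/mol in free energy (low modes after Grimme, 1 M) between the separate, relaxed molecules of the two sides at ωB97M-V/def2-TZVP//B3LYP-D3(BJ)/def2-SVP in the gas phase. What does a surrounding medium do to the climb? Going from the gas phase to the SMD (solvation model based on density) continuum model of acetonitrile at B3LYP-D3(BJ)/def2-SVP, in electronic energy, lowers the barrier, counted from the reactant at its lowest located minimum, by 1.1 kcal/mol. Going from the gas phase to the SMD (solvation model based on density) continuum model of toluene at B3LYP-D3(BJ)/def2-SVP, in electronic energy, moves the barrier, counted from the reactant at its lowest located minimum, by 0.5 kcal/mol, which counts as about the same.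

And the height itself, across the methods? On the geometries optimised at B3LYP-D3(BJ)/def2-SVP, the saddle point's and those of the minima on both sides, the barrier in free energy (low modes after Grimme, 1 M) above the reactant at its lowest located minimum in the gas phase comes to 27.5 kcal/mol at B3LYP-D3(BJ)/def2-SVP, 29.0 kcal/mol at B3LYP/6-31G(d), 32.0 kcal/mol at ωB97X-D/6-311+G(d,p), 33.8 kcal/mol at ωB97X-D/def2-SVP and 32.8 kcal/mol at ωB97M-V/def2-TZVP. The blind forecast of 31.0 kcal/mol for the barrier in free energy (low modes after Grimme, 1 M) above the reactant at its lowest located minimum at ωB97M-V/def2-TZVP//B3LYP-D3(BJ)/def2-SVP in the gas phase was 1.8 kcal/mol too low, which counts as a hit.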